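We begin with the forecaster's first look at two structures and the line that joins them to one product. Here they are on the board, with the reacting atoms labelled: `C[N-:3][N+:6]#[C:9]C(F)(F)F.CC(C)OC[C:7]#[CH:1]>>CC(C)OC[c:7]1[n:3](C)[n:6][c:9](C(F)(F)F)[cH:1]1`

The step drawn here, read from left to right, is a 1,3-dipolar cycloaddition of a nitrile imine to an alkyne.

Partner A is `C[N-:3][N+:6]#[C:9]C(F)(F)F`, which bears N3, N6 and C9, and partner B is `[CH:1]#[C:7]COC(C)C`, which bears C1 and C7.

Let us read the drawing slowly before anyone says anything about energy. Partner A is a chain of three atoms, N3, N6 and C9, with a formal negative charge on N3 and a formal positive charge on N6. N6 and C9 are drawn with a triple bond between them. The methyl group stands on N3 and the trifluoromethyl group stands on C9. In partner B, C1 and C7 are joined by a triple bond. C1 is the terminal carbon and keeps its hydrogen, while C7 carries the side chain with the ether oxygen. In the product the ring runs C7, N3, N6, C9, C1 and back to C7, so the drawing asks for two new bonds, C9-C1 and N3-C7, and a five-membered ring.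

Now the forecaster's reasoning, in its order. The forecaster reasoned that the trifluoromethyl group would pull electron density from C9 and make it the electrophilic end of partner A. It reasoned that N3 would be the nucleophilic end because of its methyl group and its formal negative charge. The forecaster judged partner B to be close to electron-neutral under the weak pull of its ether. It pictured the electrons of the triple bond pushed toward the terminal C1. The forecaster concluded that the C9-C1 contact should be the shorter of the two forming bonds at the transition state. It expected N3-C7 to stay the longer one, because the side chain on C7 would make a close approach at that end costly.

The forecaster then turned to the look of the transition state and the height of the barrier. It thought of partner A as a reactive dipole with a small gap to the alkyne. It reasoned that closing the pyrazole ring would release a great deal of energy. The forecaster concluded that the transition state should be early, with the partners still well separated. It reasoned that the reactivity of partner A should keep the barrier down, and that the trifluoromethyl group should push it up somewhat by weakening the donor capacity of partner A toward a neutral alkyne.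

We now clear a space on the board for the calculation. It locates a saddle point with a single imaginary frequency of 318i cm-1. Along the path the bonds change in one stage.

We take the geometry next, one distance at a time. The carbon-carbon contact in the optimised structure has C9-C1 measuring 2.30 Å at the transition state. The forecast of 2.20 Å for C9-C1 is 0.10 Å shorter than the calculated value and counts as a hit.

Across the ring of reacting atoms, the carbon-nitrogen contact has N3-C7 measuring 2.52 Å. The forecast of 2.50 Å for N3-C7 is 0.02 Å shorter than the calculated value and counts as a hit.

For scale, we write the finished ring beside these two, with C9-C1 measuring 1.41 Å at the product end of the path and N3-C7 measuring 1.37 Å. What does the motion across the saddle look like? C9-C1 makes up 74% of the stretching of the two forming bonds in the imaginary mode, and N3-C7 makes up 26% of the stretching of the two forming bonds in the imaginary mode.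

Distances alone leave us asking how much bonding is there, so we need a second ruler. Charges are IAO charges and bond orders are Wiberg bond orders in the IAO basis, at B3LYP-D3(BJ)/def2-SVP. On that ruler the two new contacts show a C9-C1 bond order of 0.22 at the transition state and an N3-C7 bond order of 0.15. The remaining bonds of the ring of reacting atoms stand at an N6-N3 bond order of 1.58, a C9-N6 bond order of 1.96 and a C1-C7 bond order of 2.65. We also ask how much charge has crossed between the partners, and the calculation assigns a net charge of -0.01 e on partner A at the transition state and a net charge of 0.01 e on partner B at the transition state.

How far along the path are we, then? C9-C1 has made 17% of its change in bond order at the transition state, and N3-C7 has made 12% of its change in bond order. The two forming bonds have made 14% of their change in bond order on average, and the calculation adds a synchronicity of 0.82 at the transition state. The blind forecast that the transition state would be early holds: the saddle point is early.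

That leaves the energy, and here we fix our terms. The level is ωB97M-V/def2-TZVP//B3LYP-D3(BJ)/def2-SVP in the gas phase, the energies are given in electronic energy and a barrier is counted from the complex of the two partners, unless something else is named.

We can pull the saddle point apart into its two partners and ask what each shape costs. The electronic distortion energy of partner B at B3LYP-D3(BJ)/def2-SVP in the gas phase, 4.6 kcal/mol, is smaller than that of partner A, 9.9 kcal/mol. On the other side of that ledger stands an electronic interaction energy of -14.6 kcal/mol between the two distorted partners at the transition state at B3LYP-D3(BJ)/def2-SVP in the gas phase.

The far end of the path belongs on the board as well, and the calculation places it at a reaction energy that comes to -115.5 kcal/mol in electronic energy between the minima at the two ends of the path at ωB97M-V/def2-TZVP//B3LYP-D3(BJ)/def2-SVP in the gas phase.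

Now the height of the climb itself. One set of structures, the saddle point and the minima on both sides as optimised at B3LYP-D3(BJ)/def2-SVP, gives a barrier in electronic energy above the complex of the two partners in the gas phase of 7.8 kcal/mol at B3LYP-D3(BJ)/def2-SVP, 7.0 kcal/mol at B3LYP-D3(BJ)/6-31G(d), 9.5 kcal/mol at B3LYP-D3(BJ)/def2-TZVP, 10.1 kcal/mol at M06-2X/6-31G(d) and 10.9 kcal/mol at ωB97M-V/def2-TZVP. The blind forecast of 12.0 kcal/mol for the barrier in electronic energy above the complex of the two partners at ωB97M-V/def2-TZVP//B3LYP-D3(BJ)/def2-SVP in the gas phase lies 1.1 kcal/mol over the calculated value and counts as a hit.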